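In `CC(C)[C:9]#[N+:8][N-:5][CH:2]=[CH2:7]>>CC(C)[C:9]1=[N:8][N:5]=[CH:2][CH2:7]1`, an isopropyl group sits on C9, and a vinyl group made up of C2 and C7 sits on N5, with C7 as its methylene end. The step drawn here, read from left to right, is a 1,5-electrocyclisation of an N-vinyl nitrile imine. The reactant is an open chain that runs C9, N8, N5, C2, C7, with a positive formal charge on N8 and a negative one on N5, a triple bond C9-N8 at one end and a double bond C2-C7 at the other. The product is an uncharged five-membered ring of these same atoms, in which the two nitrogens are neighbours. One new bond, C9-C7, closes the ring and joins the carbon bearing the isopropyl group to the methylene carbon. C9-N8 drops from a triple to a double bond, N5-C2 rises to a double bond, and C2-C7 drops to a single bond. No link between two atoms is gone in the drawing. The two levels differ in how the energy is computed, not in the structures: the geometries are those of B3LYP-D3(BJ)/def2-SVP; each reaction energy is taken between the reactant and the product, each at its lowest located minimum; the comparison is of electronic energies in the gas phase. This step's reaction energy is -37.4 kcal/mol at B3LYP-D3(BJ)/def2-SVP and -48.5 kcal/mol at ωB97M-V/def2-TZVP; that is a shift of -11.1 kcal/mol. Within the class, over 133 counted steps, the shift has its median at -11.2 kcal/mol; -12.4 kcal/mol to -10.3 kcal/mol holds eight of ten; this step is among those counted and lies inside that span. On a further step of the class, the estimate of the reaction energy at ωB97M-V/def2-TZVP is the value at B3LYP-D3(BJ)/def2-SVP less 11.2 kcal/mol, with a margin of 1.2 kcal/mol, as far as that span reaches from the median; the margin tells how well the one level can stand in for the other in this class, not how accurate either is. This step by the rule: -37.4 kcal/mol less 11.2 kcal/mol comes to -48.6 kcal/mol, against -48.5 kcal/mol at ωB97M-V/def2-TZVP; the difference, 0.1 kcal/mol, is inside the margin.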